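Look at the two sides on the board, and start with what sits at the reacting atoms: `C[C:1](=[O:4])[C:3](CC#N)=[C:8]=[O:9].FC(F)(F)[CH:10]=[O:7]>>C[C:1]1=[C:3](CC#N)[C:8](=[O:9])[O:7][C@@H:10](C(F)(F)F)[O:4]1`. As drawn, from left to right, this step is a [4+2] cycloaddition of an alpha-oxoketene with a carbonyl compound to a 1,3-dioxin-4-one. What do you see on the left? The left-hand molecule, `C[C:1](=[O:4])[C:3](=[C:8]=[O:9])CC#N`, has a ketone carbon, C1, that bears a methyl group and a double bond to O4. Next to it stands C3, which carries a cyanomethyl group and a double bond to C8, and C8 in turn has a double bond to O9. The other molecule, `[O:7]=[CH:10]C(F)(F)F`, is an aldehyde: C10 holds a hydrogen, a trifluoromethyl group and a double bond to O7. And the right side? There you find one molecule, `C[C:1]1=[C:3](CC#N)[C:8](=[O:9])[O:7][C@@H:10](C(F)(F)F)[O:4]1`, built on a single six-membered ring with two oxygen atoms in it. Which bonds are new? O4-C10 forms, and C8-O7 forms. Which links are gone? No pair of atoms loses its bond as drawn; the other drawn changes are changes of bond order. C1-C3 rises to a double bond. O4-C1 drops to a single bond. C3-C8 drops to a single bond. C10-O7 drops to a single bond. What has become of C10? It holds O4 and O7 beside its hydrogen and its trifluoromethyl group, and the product shows it as a stereocentre with one drawn configuration. And C8? It is a carbonyl carbon whose single bonds run to C3 and O7. A reaction energy is the difference between the separate, relaxed molecules of the two sides; one set of geometries, optimised at B3LYP-D3(BJ)/def2-SVP, serves both levels; the energies are electronic, in the gas phase. This step's reaction energy reads -37.5 kcal/mol at B3LYP-D3(BJ)/def2-SVP and -28.6 kcal/mol at B3LYP-D3(BJ)/def2-TZVP: a shift of +8.9 kcal/mol. For this class (473 counted steps), the shift has its median at +7.6 kcal/mol; +6.4 kcal/mol to +9.2 kcal/mol holds eight of ten; this step, one of those counted, lies inside that span. On a further step of the class, add 7.6 kcal/mol to the value at B3LYP-D3(BJ)/def2-SVP, and the result estimates that step's reaction energy at B3LYP-D3(BJ)/def2-TZVP, with a margin of 1.6 kcal/mol, as far as that span reaches from the median; such a margin covers the move from one level to the other and says nothing of the error left at the second. Worked on this step, -37.5 kcal/mol plus 7.6 kcal/mol makes -29.9 kcal/mol; the value computed at B3LYP-D3(BJ)/def2-TZVP is -28.6 kcal/mol, 1.3 kcal/mol away, inside the margin. With the geometries unchanged, a better level, ωB97M-V/def2-TZVP, gives this step a reaction energy of -35.6 kcal/mol.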